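Which bonds have to be made and broken in `C[C:9](C)=[O+:5][O-:8].Clc1ccc(C[NH2:6])cc1>>C[C:9](C)([O:5][OH:8])[NH:6]Cc1ccc(Cl)cc1`?

As drawn, from left to right, this step is an addition of an N-H bond across a carbonyl oxide. The bonds to make are C9-N6 and O8-H6, and the bond to break is N6-H6. H6 passes from N6 to O8, and C9-O5 drops to a single bond.

Take the left side one molecule at a time. In the carbonyl oxide, C9 carries two methyl groups and a double bond to O5. O5 is joined to O8, with a formal positive charge on O5 and a formal negative charge on O8. Its partner is an amine: N6 carries H6, a second hydrogen and a methylene group. That methylene group stands on a benzene ring, and a chlorine atom sits para to it on the ring.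

Now the right side, which is one molecule with no formal charges. C9 has four single bonds: to the two methyl carbons, to O5 and to N6. O5 links C9 to O8, and O8 carries the former H6, giving a hydroperoxide group. N6 is now an amine nitrogen bearing C9, the methylene group and one hydrogen.

The two levels differ in how the energy is computed, not in the structures: the geometries are those of B3LYP-D3(BJ)/def2-SVP; electronic energies in the gas phase are used throughout; each reaction energy is taken between the separate, relaxed molecules of the two sides. This step's reaction energy reads -45.0 kcal/mol at M06-2X/def2-TZVP and -44.1 kcal/mol at ωB97M-V/def2-TZVP; that is a shift of +0.9 kcal/mol. Among the 41 steps counted for this class, the shift has its median at +0.9 kcal/mol; +0.4 kcal/mol to +1.6 kcal/mol holds eight of ten; not among those counted, this step lies inside that span. With a further step of this class in hand, add 0.9 kcal/mol to the value at M06-2X/def2-TZVP, and the result estimates that step's reaction energy at ωB97M-V/def2-TZVP, with a margin of 0.7 kcal/mol (how far that span reaches from its median); what the margin covers is the shift's spread among the counted steps, not the error of either level; the margin, 0.7 kcal/mol, is more than half of the median's 0.9 kcal/mol: the rule tells which way the reaction energy shifts rather than by how much. Worked on this step, -45.0 kcal/mol plus 0.9 kcal/mol makes -44.1 kcal/mol: the value at ωB97M-V/def2-TZVP, to the tenth; taken over unchanged, the value at M06-2X/def2-TZVP would lie 0.9 kcal/mol from the one at ωB97M-V/def2-TZVP.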